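`C/[C:4](NO)=[CH:8]/[NH2:6]`

Student: If a paper quotes one barrier for this hydrogen shift, how much does that number depend on the level at which it was evaluated?

Tutor: Begin with the bonds. C8-H8 breaks and C4-H8 forms: the hydrogen H8 leaves C8 and lands on the neighbouring carbon C4. Written out with labels, the step is `C/[C:4](NO)=[CH:8]/[NH2:6]>>C[CH:4](NO)[C-:8]=[NH2+:6]`. In the reactant `C/[C:4](=[CH:8]/[NH2:6])NO`, C4 carries a methyl group and the hydroxylamino group, and it is drawn with a double bond to C8; C8 carries H8 and the amino nitrogen N6. In the product `C[CH:4]([C-:8]=[NH2+:6])NO`, C4 has four single bonds, one of them to the former H8. C4-C8 drops to a single bond, and N6-C8 rises to a double bond. The drawing puts a negative formal charge on C8 and a positive one on N6. At the saddle point the reacting atoms C4, H8 and C8 form a ring of three atoms, the hydrogen bridging the two carbons that it travels between.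

The saddle point and the minima on both sides of it were optimised once, at B3LYP-D3(BJ)/def2-SVP in the gas phase. Every other level only re-evaluates the energy on those structures. That leaves three questions. How high is the climb at the level of the geometries? What do the other three levels give for it? And how much, and which way, does each of them move the number?

A convention comes before any energy: barriers are counted from the minimum at the reactant end of the path; unless something else is named they are given in electronic energy, in the gas phase, at B3LYP-D3(BJ)/def2-SVP.

For the climb itself, the calculation gives a 59.7 kcal/mol barrier in electronic energy above the minimum at the reactant end of the path at B3LYP-D3(BJ)/def2-SVP in the gas phase. With the same functional name and basis set but the other variant, the calculation gives a 59.4 kcal/mol barrier in electronic energy above the minimum at the reactant end of the path at B3LYP/def2-SVP//B3LYP-D3(BJ)/def2-SVP in the gas phase. Going on to the next level, it gives a 59.4 kcal/mol barrier in electronic energy above the minimum at the reactant end of the path at M06-2X/def2-TZVP//B3LYP-D3(BJ)/def2-SVP in the gas phase. At the last level of the series it gives a 58.0 kcal/mol barrier in electronic energy above the minimum at the reactant end of the path at ωB97M-V/def2-TZVP//B3LYP-D3(BJ)/def2-SVP in the gas phase.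

The reaction energies answer a separate question: where does the product end of the path lie? At the level of the geometries the calculation gives a 34.9 kcal/mol reaction energy in electronic energy between the minima at the two ends of the path at B3LYP-D3(BJ)/def2-SVP in the gas phase. The next level yields a 35.1 kcal/mol reaction energy in electronic energy between the minima at the two ends of the path at B3LYP/def2-SVP//B3LYP-D3(BJ)/def2-SVP in the gas phase. Then comes a 32.9 kcal/mol reaction energy in electronic energy between the minima at the two ends of the path at M06-2X/def2-TZVP//B3LYP-D3(BJ)/def2-SVP in the gas phase. The series closes with a 31.0 kcal/mol reaction energy in electronic energy between the minima at the two ends of the path at ωB97M-V/def2-TZVP//B3LYP-D3(BJ)/def2-SVP in the gas phase.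

Now your question proper, the shifts of the barrier, in the same order of levels. According to the calculation, in electronic energy in the gas phase, the change from B3LYP-D3(BJ)/def2-SVP to B3LYP/def2-SVP//B3LYP-D3(BJ)/def2-SVP moves the barrier, counted from the minimum at the reactant end of the path, by 0.3 kcal/mol, which counts as about the same. Next, in electronic energy in the gas phase, the change from B3LYP-D3(BJ)/def2-SVP to M06-2X/def2-TZVP//B3LYP-D3(BJ)/def2-SVP moves the barrier, counted from the minimum at the reactant end of the path, by 0.3 kcal/mol, which counts as about the same. Finally, in electronic energy in the gas phase, the change from B3LYP-D3(BJ)/def2-SVP to ωB97M-V/def2-TZVP//B3LYP-D3(BJ)/def2-SVP lowers the barrier, counted from the minimum at the reactant end of the path, by 1.7 kcal/mol.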